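`CC(C)[C:4](C)=[C:7]=O.CC(C)[CH:3]=[O:9]`

Two bonds have to be made here: C4-C3 joins the substituted ketene carbon to the aldehyde carbon, and C7-O9 joins the ketene carbonyl carbon to the aldehyde oxygen. No bond breaks outright: C4-C7 drops to a single bond and C3-O9 drops to a single bond. The ketene `CC(=C=O)C(C)C` and the aldehyde `CC(C)C=O` end up as `CC(C)[C@H]1OC(=O)[C@@]1(C)C(C)C`, which carries a four-membered ring. How high is the climb to the saddle point on the way there? Is that one number, or does it move with the kind of energy quoted? And from which starting point should a chemist planning this reaction count it?

When a colleague quotes me a barrier, I ask what kind of energy it is. Every number below belongs to the same saddle point; only the bookkeeping changes. What follows is electronic energy at ωB97M-V/def2-TZVP on geometries from B3LYP-D3(BJ)/def2-SVP in the gas phase wherever nothing else is named, with each barrier counted from the separated molecules. Start with the plain case: the calculation finds a barrier of 27.2 kcal/mol in electronic energy above the separated molecules at ωB97M-V/def2-TZVP//B3LYP-D3(BJ)/def2-SVP in the gas phase.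

Now go through the other kinds of energy, one at a time. Zero-point energy comes next, with a barrier of 28.5 kcal/mol in electronic energy with zero-point energy above the separated molecules at ωB97M-V/def2-TZVP//B3LYP-D3(BJ)/def2-SVP in the gas phase. Enthalpy brings a barrier of 27.9 kcal/mol in enthalpy above the separated molecules at ωB97M-V/def2-TZVP//B3LYP-D3(BJ)/def2-SVP in the gas phase. For free energy, the computed value is a barrier of 41.5 kcal/mol in free energy (harmonic, 1 atm) above the separated molecules at ωB97M-V/def2-TZVP//B3LYP-D3(BJ)/def2-SVP in the gas phase.

The soft vibrations can also be handled differently. Low modes after Grimme means that each vibration's entropy is placed between that of a harmonic oscillator and that of a free rotor, the softer the vibration the closer to the rotor, while zero-point energy and enthalpy stay harmonic. That treatment yields a barrier of 42.2 kcal/mol in free energy (low modes after Grimme, 1 atm) above the separated molecules at ωB97M-V/def2-TZVP//B3LYP-D3(BJ)/def2-SVP in the gas phase.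

The standard state is the last choice, and it brings two further numbers. The harmonic version comes to a barrier of 39.6 kcal/mol in free energy (harmonic, 1 M) above the separated molecules at ωB97M-V/def2-TZVP//B3LYP-D3(BJ)/def2-SVP in the gas phase. The Grimme version comes to a barrier of 40.3 kcal/mol in free energy (low modes after Grimme, 1 M) above the separated molecules at ωB97M-V/def2-TZVP//B3LYP-D3(BJ)/def2-SVP in the gas phase.

So far every count began from the two molecules apart. They can also sit side by side, and that pairing is a starting point of its own. Counted that way, the ketene and the aldehyde face a barrier of 31.0 kcal/mol in electronic energy above the complex of the two partners at ωB97M-V/def2-TZVP//B3LYP-D3(BJ)/def2-SVP in the gas phase. On the free-energy side, the same complex carries a barrier of 34.4 kcal/mol in free energy (harmonic, 1 M) above the complex of the two partners at ωB97M-V/def2-TZVP//B3LYP-D3(BJ)/def2-SVP in the gas phase.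

The gap between these two starting points also has a figure of its own. Counted from the complex of the two partners the barrier in electronic energy at B3LYP-D3(BJ)/def2-SVP in the gas phase is 5.7 kcal/mol higher than counted from the separated molecules. Keep basis-set superposition in mind: with a double-zeta basis, partners that sit close use each other's basis functions, so the complex and the saddle point both come out a few kcal/mol too low relative to the separated molecules.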